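The reaction `C[C@@H:5]1[CH2:6][C:8](=O)[N:2]1C>>C[CH:5]=[CH2:6].C[N:2]=[C:8]=O` has two bonds to break, C6-C8 and C5-N2, and no bond to make between atoms that stand apart in the reactant. Two bonds that remain, C6-C5 and N2-C8, change in order.

Which ring do these bonds belong to? The reactant `C[C@@H:5]1[CH2:6][C:8](=O)[N:2]1C` is a four-membered ring. Going round it, C5 is joined to C6, C6 to C8, C8 to N2 and N2 back to C5. C5 carries a methyl group and one hydrogen and is the stereocentre of the molecule. C6 is a methylene group. C8 is the carbonyl carbon, and N2 is the amide nitrogen, which bears the second methyl group.

What is left when the two bonds are gone? C6-C8 and C5-N2 share no atom, so their loss cuts the ring into two fragments of two ring atoms each. One fragment holds C5 and C6, with the methyl group on C5: this is propene, `C=CC`. The other holds N2 and C8, with the methyl group on N2 and the carbonyl oxygen on C8: this is methyl isocyanate, `CN=C=O`.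

What becomes of the two ring bonds that stay? C6-C5 rises to a double bond, and N2-C8 rises to a double bond. C8 keeps its oxygen, so it ends with two double bonds, one to N2 and one to oxygen. No hydrogen changes its atom: C6 has two hydrogens on both sides of the arrow, and C5 has one. C5 is a stereocentre in the reactant and no stereocentre in propene.

How high is the barrier to this cleavage?

Energies are electronic, at B3LYP-D3(BJ)/def2-SVP; the barrier is counted from the minimum at the reactant end of the path; each number in a solvent rests on single points at the gas-phase geometries and is set against the gas phase; 0.5 kcal/mol or less counts as about the same. The calculation finds for this ring opening a barrier of 55.0 kcal/mol in the gas phase.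

Acetonitrile raises the barrier by 0.3 kcal/mol in the conductor-like model and raises it by 0.1 kcal/mol in SMD: both count as about the same as in the gas phase. Toluene raises the barrier by 0.1 kcal/mol in the conductor-like model and raises it by 0.4 kcal/mol in SMD: both count as about the same as in the gas phase. In the conductor-like model the barrier comes out about the same in acetonitrile and in toluene: 0.2 kcal/mol apart.

Charges are IAO charges. The labelled atoms are N2, C5, C6 and C8 as drawn in the reactant: C6-C8 and C5-N2 break at them, C6-C5 rises to a double bond and N2-C8 rises to a double bond. Signs aside, the labelled atoms bear 0.38 e more charge at the transition state than at the reactant end of the path. In every 100 steps computed alike whose labelled atoms bear over 0.10 e more charge, signs aside, at the transition state, acetonitrile in the conductor-like model lowers the barrier in 64, raises it in 16 and leaves it about the same in 20: this step belongs to the 20 with about the same barrier; in SMD acetonitrile leaves this step's barrier about the same.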